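The forecaster saw only the structures, the bonds that change, the level, the medium and what was asked; it saw no number of the calculation. The reaction as drawn is `N#C[c:8]1[cH:1][cH:9]o[cH:2]1.CO/[CH:5]=[CH:4]/C#N>>CO[C@H:5]1[C@@H:9]2O[C@@H:2]([C:8](C#N)=[CH:1]2)[C@@H:4]1C#N`. The step drawn here, read from left to right, is a Diels-Alder reaction. Partner A is `N#C[c:8]1[cH:1][cH:9]o[cH:2]1`, which bears C1, C2, C8 and C9, and partner B is `CO/[CH:5]=[CH:4]/C#N`, which bears C4 and C5.

Start with what the drawing shows. In partner A, C9 and C2 are the two ring carbons joined to the ring oxygen, C1 and C8 are the other two, and C8 carries a cyano group. In partner B, C4 carries a cyano group and C5 a methoxy group. Two bonds form, C9-C5 and C2-C4. C1-C8 rises to a double bond, C9-C1 and C8-C2 drop to single bonds, and C5-C4 drops to a single bond. In the product the oxygen bridges C9 and C2, and C9, C5, C4, C2, C8 and C1 make a ring of six carbons.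

The forecaster judged the electronic pairing to be only moderately favourable. It reasoned that the methoxy group and the cyano group would make partner B a push-pull alkene, less reactive than a plain acceptor alkene. The cyano group on C8 should thin out the electron density of partner A and slow the reaction further. The forecaster argued that partner A would also have to give up the stabilisation of its ring to react at all. Bringing two molecules together should add an entropic cost, and that cost would raise the free-energy barrier again.

The forecaster expected the two new bonds to be unequal. It mistook C5 for the more nucleophilic end of the alkene, which is in fact C4, and reasoned that C5 should stand closer to C9. C2-C4 should stay the longer bond, since negative charge building up would spread onto the cyano group. The forecaster judged that both new bonds would still be stretched and the ring already disturbed, and it concluded that the transition state would be central.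

Now to the calculation. The path studied is the exo one, and at its transition state the reacting atoms form a ring of six atoms. The path has a single stage, and the saddle point carries a single imaginary frequency of 541i cm-1.

How far apart are the atoms at the top of the climb? Take the bond at the methoxy-bearing carbon. The optimised structure has C9-C5 measuring 2.19 Å at the transition state. The forecast of 2.12 Å for C9-C5 was 0.07 Å too short, which counts as a hit. Now the bond at the cyano-bearing carbon. The saddle point has C2-C4 measuring 2.02 Å. The forecast of 2.40 Å for C2-C4 was 0.38 Å too long. The product has C9-C5 measuring 1.58 Å at the product end of the path and C2-C4 measuring 1.58 Å. Looking at how the atoms move at the saddle point, C9-C5 makes up 40% of the stretching of the two forming bonds in the imaginary mode, and C2-C4 makes up 60% of the stretching of the two forming bonds in the imaginary mode.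

Distances tell one part of the story, and bond orders tell another. Charges are IAO charges and bond orders are Wiberg bond orders in the IAO basis, at B3LYP-D3(BJ)/def2-SVP. The new bonds stand with a C9-C5 bond order of 0.40 at the transition state and a C2-C4 bond order of 0.49. What happens to the bonds already there? The ring of partner A has a C1-C8 bond order of 1.49, a C9-C1 bond order of 1.29 and a C8-C2 bond order of 1.18, and partner B has a C5-C4 bond order of 1.27. Counted as progress, C9-C5 has made 44% of its change in bond order, and C2-C4 has made 53% of its change in bond order. On average the two forming bonds stand at 49% of their change in bond order, with a synchronicity of 0.91 at the transition state. The blind forecast that the transition state would be central holds: the saddle point is central.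

Now the cost of the climb. Unless something else is named, an energy here is a free energy (harmonic, 1 M) at ωB97M-V/def2-TZVP on geometries from B3LYP-D3(BJ)/def2-SVP in the gas phase and a barrier is counted from the separated molecules. On the orbitals, the gap from the HOMO of partner A to the LUMO of partner B at B3LYP-D3(BJ)/def2-SVP, 6.1 eV, is larger than the gap from the HOMO of partner B to the LUMO of partner A at B3LYP-D3(BJ)/def2-SVP, 5.7 eV. What does each partner pay to get into shape? Partner A needs 24.5 kcal/mol of electronic energy to distort partner A into its transition-state shape at B3LYP-D3(BJ)/def2-SVP in the gas phase. Partner B needs 19.9 kcal/mol of electronic energy to distort partner B into its transition-state shape at B3LYP-D3(BJ)/def2-SVP in the gas phase. Against these stands an electronic interaction energy of -20.1 kcal/mol between the two distorted partners at the transition state at B3LYP-D3(BJ)/def2-SVP in the gas phase. The plain electronic picture gives a barrier of 24.2 kcal/mol at B3LYP-D3(BJ)/def2-SVP in the gas phase, in electronic energy, above the separated molecules. Across the whole step, the two sides differ by a reaction energy of 7.4 kcal/mol at ωB97M-V/def2-TZVP//B3LYP-D3(BJ)/def2-SVP in the gas phase, in free energy (harmonic, 1 M), between the separate, relaxed molecules of the two sides. The climb itself comes out as a barrier of 38.6 kcal/mol at ωB97M-V/def2-TZVP//B3LYP-D3(BJ)/def2-SVP in the gas phase, in free energy (harmonic, 1 M), above the separated molecules. The blind forecast of 32.0 kcal/mol for the barrier in free energy (harmonic, 1 M) above the separated molecules at ωB97M-V/def2-TZVP//B3LYP-D3(BJ)/def2-SVP in the gas phase was 6.6 kcal/mol too low.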